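On seeing the structures, the forecaster thought of a shift of the cyano carbon from one terminus of an enol to the other. The reaction is `N#[C:4][O:5]/[C:6](O)=[CH:7]\N>>N#[C:4][C@H:7](N)[C:6](O)=[O:5]`. In the reactant `N#[C:4][O:5]/[C:6](O)=[CH:7]\N`, C4 of the cyano group is bonded to O5, O5 is bonded to C6, and C6 bears a hydroxyl group and a double bond to C7, which carries the amino group. In the product `N#[C:4][C@H:7](N)[C:6](=[O:5])O`, C4 is bonded to C7. Between the two drawings C4-O5 breaks and C7-C4 forms. C7-C6 drops to a single bond, and C6-O5 rises to a double bond. The four reacting atoms C4, O5, C6 and C7 form a ring of four atoms at the transition state.

The forecaster reasoned that a four-membered cyclic arrangement should make the barrier high for a unimolecular thermal step. It reasoned further that the substituents should help. In the forecaster's mistaken view the amino group would push electron density toward C7 and make it a good nucleophilic terminus; as a π donor on C7, that group in fact enriches the far carbon, C6. The forecaster argued that the cyano group would make C4 electrophilic, and that O5 would be an eager leaving partner. The forecaster pictured a transition state with charge separation, and it reasoned that this should bring the barrier below that of an unactivated shift of the same kind. On geometry, the forecaster expected the breaking bond to be stretched and the forming bond to be still long, with both partial bonds comparably developed. The forecaster judged that the release of energy and the four-centre arrangement would pull in opposite senses, so the transition state should be central.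

The geometry of the saddle point comes next. The calculation gives C4-O5 at 1.50 Å and C7-C4 at 1.90 Å at the transition state. To describe the bonding there a convention is needed: bond orders are Wiberg bond orders in the IAO basis and charges are IAO charges, at B3LYP-D3(BJ)/def2-SVP on the data set's geometries. For the two bonds that are drawn as breaking and forming, the calculation gives a C4-O5 bond order of 0.75 at the transition state and a C7-C4 bond order of 0.48. For the two bonds of the enol frame it gives a C7-C6 bond order of 1.21 and a C6-O5 bond order of 1.19. On how far each has come: C4-O5 has made 36% of its change in bond order, and C7-C4 has made 47% of its change in bond order. As an average, the two forming and breaking bonds have made 41% of their change in bond order on average. The question of charge separation is addressed by the atomic charges, for which the calculation gives a charge of 0.20 e on C4, a charge of -0.16 e on C7 and a charge of -0.32 e on O5.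

The energies need their convention stated: the level is B3LYP-D3/TZVP in the gas phase and the energies are given in electronic energy, unless something else is named; a barrier is counted from the reactant as the data set optimised it on its own. Bond orders and charges are ours, at B3LYP-D3(BJ)/def2-SVP on the geometries of the RGD1 data set; the energies are that set's own, at B3LYP-D3/TZVP; the set assigned the saddle point to this reaction with a trained classifier, and it reports no path followed from it at a DFT level. The data set lists this step in the opposite direction: the side told here as the reactant is the one that it lists as the product, and the barrier told here is counted from the data set's own energies of the saddle point and of that side. For the shift of C4 the calculation gives a barrier of 58.2 kcal/mol in electronic energy at B3LYP-D3/TZVP in the gas phase (above the reactant as the data set optimised it on its own). The two sides of the step are separated by a reaction energy in electronic energy at B3LYP-D3/TZVP in the gas phase (between the molecules of the two sides, each as the data set optimised it on its own) that comes to -40.9 kcal/mol. For the back reaction the calculation gives a 99.2 kcal/mol reverse barrier in electronic energy at B3LYP-D3/TZVP in the gas phase (above the product as the data set optimised it on its own).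

The verdicts can now be taken item by item. On the breaking bond: the blind forecast of 1.90 Å for C4-O5 at the transition state came out 0.40 Å too long. On the forming bond: the forecast of 2.10 Å for C7-C4 came out 0.20 Å too long. On the position of the transition state: the blind forecast that the transition state would be central holds: the transition state is central. On the barrier: the blind forecast of 35.0 kcal/mol for the barrier in electronic energy at B3LYP-D3/TZVP in the gas phase (above the reactant as the data set optimised it on its own) came out 23.2 kcal/mol too low.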